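We begin with what the forecaster could see, and that is the drawing alone, with the list of bonds that change, the level and the medium: every number of the calculation stayed hidden from it. Let us write the step on the board: `c1ccc(Oc2ccc[n:7][c:3]2[N:1]=[N+:8]=[N-:4])cc1>>c1ccc(Oc2ccc[n:7]3[n:4][n:8][n:1][c:3]23)cc1`. The step drawn here, read from left to right, is an azide-tetrazole ring closure.

On the left we have a pyridine ring. C3 sits next to the ring nitrogen N7 and carries the azide chain, which runs from N1 through N8 to N4 at its end. The carbon on the other side of C3 carries a phenoxy group, and that group stands outside the reacting atoms. On the right N7 is bonded to N4, so a five-membered ring closes through N7, N4, N8, N1 and C3, and it shares an edge with the pyridine ring. N7-N4 forms, and nothing is drawn as broken. We also keep C3-N1 and N8-N4 in view, the two other bonds on the list.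

Now we follow the forecaster. The forecaster reasoned that the approach of N4 to N7 would be the one event of the step. It mistakenly expected the lowest minimum of the reactant to have the azide turned away from N7, with repulsion between N4 and the lone pair of N7; an azide next to a pyridine nitrogen normally prefers to lie turned toward that nitrogen. From its mistaken premise the forecaster reasoned that swinging the azide toward N7 would cost energy before the closure began. The forecaster argued that N7 would then have to act as a nucleophile toward N4 while the azide bent out of its linear arrangement. The forecaster inferred a barrier from these two demands. The forecaster pictured a closure with its bond changes running together, and it inferred a length for N7-N4 at the transition state from that picture. It concluded that the transition state would be central.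

Before any energy, we fix our terms: the level is M06-2X/def2-TZVP//B3LYP-D3(BJ)/def2-SVP in the gas phase and the energies are given in free energy (low modes after Grimme, 1 atm), unless something else is named; a barrier is counted from the reactant at its lowest located minimum. Now the height of the climb. For this closure the calculation gives a barrier in free energy (low modes after Grimme, 1 atm) above the reactant at its lowest located minimum at M06-2X/def2-TZVP//B3LYP-D3(BJ)/def2-SVP in the gas phase that comes to 23.8 kcal/mol. The blind forecast of 22.0 kcal/mol for the barrier in free energy (low modes after Grimme, 1 atm) above the reactant at its lowest located minimum at M06-2X/def2-TZVP//B3LYP-D3(BJ)/def2-SVP in the gas phase was 1.8 kcal/mol too low, which counts as a hit. The step as a whole has a reaction energy of -0.1 kcal/mol in free energy (low modes after Grimme, 1 atm) between the separate, relaxed molecules of the two sides at M06-2X/def2-TZVP//B3LYP-D3(BJ)/def2-SVP in the gas phase. As for the shape of the path, the path runs in one stage.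

Now the new bond. The computed path ends at an N7-N4 distance of 1.35 Å at the product end of the path and passes through an N7-N4 distance of 1.98 Å at the transition state. The forecast of 2.02 Å for N7-N4 was 0.04 Å too long, which counts as a hit.

Bond orders and charges come next on the board. Charges are IAO charges and bond orders are Wiberg bond orders in the IAO basis, at B3LYP-D3(BJ)/def2-SVP. The optimised structure of the saddle holds N7-N4 with a bond order of 0.45 at the transition state, C3-N1 with a bond order of 1.18 and N8-N4 with a bond order of 2.09. For the ring nitrogen we write down -0.31 e on N7 at the reactant end of the path and -0.18 e on N7 at the transition state. For the terminal nitrogen of the chain we write down -0.13 e on N4 at the reactant end of the path and -0.07 e on N4 at the transition state. N7-N4 stands at 37% of its change in bond order. The blind forecast that the transition state would be central does not hold: this is an early transition state.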